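How high is the barrier when this sulfur compound adds across the triple bond of the alkyne, and how far does that number shift from one surrounding to another?

The ring of atoms in which the bonds change has five members at the transition state, and the labels in the reaction as drawn name them: `Clc1ccc(/[CH:6]=[S+:4]/[O-:8])cc1.CS[C:1]#[CH:7]>>CS[C:1]1=[CH:7][C@@H:6](c2ccc(Cl)cc2)[S:4][O:8]1`. Walk round those atoms one at a time. Three of them come from `[O-:8]/[S+:4]=[CH:6]/c1ccc(Cl)cc1`. C6 bears the para-chlorophenyl group and one hydrogen, and it is doubly bonded to S4. S4 carries a formal plus charge and is singly bonded to O8, which carries a formal minus charge. The other two atoms, C1 and C7, are the ends of the triple bond in `[CH:7]#[C:1]SC`. C1 bears the methylthio group, and C7 bears a hydrogen.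

Now read the other side of the arrow. The product `CS[C:1]1=[CH:7][C@@H:6](c2ccc(Cl)cc2)[S:4][O:8]1` has a five-membered ring as drawn, and going round it one meets C1, C7, C6, S4 and O8. Two bonds must form to close it. C6-C7 forms between the aryl-bearing carbon and the hydrogen-bearing end of the alkyne. O8-C1 forms between the oxygen and the carbon that holds the methylthio group. In the same step, C6-S4 drops to a single bond and C7-C1 drops to a double bond.

The formal charges are gone in the product: S4 and O8 are neutral as drawn, and S4 now holds two single bonds, one to C6 and one to O8. C6 has become a stereocentre, bearing its hydrogen, the aryl group, C7 and S4. The aryl group and the methylthio group keep all their own bonds as drawn. The one double bond of the new ring lies between C1 and C7, with the methylthio group on C1.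

That is what the structures tell us, and the height of the pass is a question for the calculation.

Energies are electronic, at B3LYP-D3(BJ)/def2-SVP; the barrier is counted from the complex of the two partners; each number in a solvent rests on single points at the gas-phase geometries and is set against the gas phase; 0.5 kcal/mol or less counts as about the same.

The calculation gives this step a barrier of 13.9 kcal/mol in the gas phase.

For acetonitrile, the conductor-like model raises the barrier by 0.1 kcal/mol; SMD lowers it by 0.4 kcal/mol: both count as about the same as in the gas phase.

For toluene, the conductor-like model raises the barrier by 0.1 kcal/mol; SMD lowers it by 0.4 kcal/mol: both count as about the same as in the gas phase.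

Between the two solvents in the conductor-like model the barrier differs by 0.0 kcal/mol, which counts as about the same.

By charge is meant the IAO charge.

The labelled atoms are C6, S4 and O8 of the sulfur compound and C1 and C7 of the alkyne as drawn: C6-C7 and O8-C1 form, C6-S4 drops to a single bond, C7-C1 drops to a double bond, and O8-S4 is drawn single on both sides.

Signs aside, the labelled atoms bear 0.27 e less charge at the transition state than at the reactant end of the path.

In every 100 steps computed alike whose labelled atoms bear over 0.10 e less charge, signs aside, at the transition state, acetonitrile in the conductor-like model lowers the barrier in 31, raises it in 34 and leaves it about the same in 35: this step belongs to the 35 with about the same barrier; in SMD acetonitrile leaves this step's barrier about the same. B3LYP-D3(BJ)/def2-SVP puts this step's gas-phase barrier too low: on the same geometries ωB97M-V/def2-TZVP gives 21.7 kcal/mol.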